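`[Cl:1][C:6][Cl:7].[CH:3]#[CH:4]`

Both reactions start from the same carbene, `[Cl:1][C:6][Cl:7]`, and the same kind of bond, a carbon-carbon triple bond with one hydrogen at its end carbon. In both, the carbene carbon C6 carries two chlorines, and two bonds form: C6-C3 and C6-C4. Each product is a three-membered carbon ring with one double bond and two chlorines on the same ring carbon.

The one change is the group on C4. In `[CH:3]#[CH:4]` that group is hydrogen, and in `[CH:3]#[C:4]CC(=O)OC` it is (methoxycarbonyl)methyl, where a methylene links C4 to the ester group. C4 gains a bond in this reaction, so the change sits directly on a reacting atom, while C3 keeps its hydrogen in both partners. As a synthetic chemist I have two questions. What does the swap do to the barrier? And at the transition state, does the new group show at the bond to C4, at the bond to C3, or at both?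

Take the barrier now. For all that comes, barriers are counted from the separated molecules; unless something else is named they are given in electronic energy, in the gas phase, at ωB97M-V/def2-TZVP//B3LYP-D3(BJ)/def2-SVP. In the calculation, from the hydrogen member to the (methoxycarbonyl)methyl member the barrier in electronic energy above the separated molecules at ωB97M-V/def2-TZVP//B3LYP-D3(BJ)/def2-SVP in the gas phase goes down by 6.3 kcal/mol, from 6.8 kcal/mol to 0.5 kcal/mol.

Next, the transition state of each member, one new bond at a time. The bond to ask about now is C6-C4, at the carbon that carries the group. C6-C4 at the transition state of the hydrogen member, 2.64 Å, and that bond at the transition state of the (methoxycarbonyl)methyl member, 2.64 Å, are about the same. The carbon at the far end of the triple bond is C3, so C6-C3 comes next. C6-C3 at the transition state of the (methoxycarbonyl)methyl member, 2.24 Å, is longer than that bond at the transition state of the hydrogen member, 2.11 Å.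

Distances are one measure, and bond orders are another. The bond orders are of Wiberg's kind, in the IAO basis, at B3LYP-D3(BJ)/def2-SVP. Again I start with the bond at the substituted carbon: the share of its change in bond order that C6-C4 has made at the transition state of the hydrogen member, 26%, is larger than that at the transition state of the (methoxycarbonyl)methyl member, 17%. Then comes the bond at the carbon with the hydrogen: the share of its change in bond order that C6-C3 has made at the transition state of the hydrogen member, 30%, is larger than that at the transition state of the (methoxycarbonyl)methyl member, 22%. How do the two new bonds compare within the ester-bearing member? C6-C3 and C6-C4 are about equally far along at the transition state of the (methoxycarbonyl)methyl member. And where on the path does the saddle point sit? The transition state is early in both members.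

Where does each step end? The reaction energy in electronic energy between the separate, relaxed molecules of the two sides at ωB97M-V/def2-TZVP//B3LYP-D3(BJ)/def2-SVP in the gas phase for the hydrogen member, -64.9 kcal/mol, is higher than that for the (methoxycarbonyl)methyl member, -68.4 kcal/mol.

And the barrier and the C6-C3 distance at the transition state?

In this pair the lower barrier in electronic energy above the separated molecules at ωB97M-V/def2-TZVP//B3LYP-D3(BJ)/def2-SVP in the gas phase goes with the longer C6-C3 distance at the transition state.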